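`CCC(=O)[C@@:5](C)([CH2:7][CH:1]=[CH2:6])[CH:8]=[CH2:9]>>CCC(=O)/[C:5](C)=[CH:8]/[CH2:9][CH2:6][CH:1]=[CH2:7]`

`C[C@:5](C(F)(F)C(F)(F)F)([CH2:7][CH:1]=[CH2:6])[CH:8]=[CH2:9]>>C/[C:5](C(F)(F)C(F)(F)F)=[CH:8]\[CH2:9][CH2:6][CH:1]=[CH2:7]`

Each of the two reactions drawn here, read from left to right, is a Cope rearrangement.

One group is changed between the two structures, and it stands on C5: a propanoyl group in the propanoyl member, a pentafluoroethyl group in the pentafluoroethyl member. In the propanoyl member the atom bonded to C5 is a carbonyl carbon that also carries an ethyl group. In the pentafluoroethyl member it is a carbon with two fluorines, joined to a carbon with three. Everything else is common to both reactants, open-chain dienes in which C6, C1, C7, C5, C8 and C9 run in that order, with a double bond at each end of the run. C5 also bears a methyl group, so it has four carbon neighbours. In both reactions C6-C9 forms and C7-C5 breaks; C1-C7 rises to a double bond, C6-C1 drops to a single bond, C5-C8 rises to a double bond and C8-C9 drops to a single bond. The changed group sits on a reacting atom: C5 is one end of the bond that breaks and one end of the new double bond. Each product is an open chain too, with a terminal double bond between C7 and C1 and, two methylene carbons along, a double bond between C8 and C5, where the methyl group and the changed group stay.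

Which barrier is the lower is said only for gaps over 1.0 kcal/mol; electronic energy and the gas phase apply to every barrier here; one set of geometries, from B3LYP-D3(BJ)/def2-SVP, serves both levels; a barrier means, for both members, the height above the reactant at its lowest located minimum.

At B3LYP-D3(BJ)/def2-SVP the barrier is 27.7 kcal/mol for the propanoyl member and 27.7 kcal/mol for the pentafluoroethyl member: the two are the same to the tenth, too close to call.

At ωB97M-V/def2-TZVP the calculation gives 35.8 kcal/mol for the propanoyl member and 34.7 kcal/mol for the pentafluoroethyl member; between the two lies a gap of 1.1 kcal/mol, the pentafluoroethyl member being the lower.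

The change from B3LYP-D3(BJ)/def2-SVP to ωB97M-V/def2-TZVP moves the propanoyl member's barrier by +8.1 kcal/mol and the pentafluoroethyl member's by +7.0 kcal/mol; the pentafluoroethyl member's barrier less the propanoyl member's makes a gap of 0.0 kcal/mol before the change and of -1.1 kcal/mol after, a move of 1.1 kcal/mol.

For the 249 pairs counted in this class, which 192 reactions make up, a barrier's move has a median size of 7.7 kcal/mol, a gap's move one of 0.7 kcal/mol, and eight of ten gaps move by no more than 1.4 kcal/mol; among the 150 pairs with a called gap at B3LYP-D3(BJ)/def2-SVP the order is the same at ωB97M-V/def2-TZVP for 126, the other way round for none and too close to call for 24; the count takes in this pair too.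

Should a further pair of this class come up, the gap at ωB97M-V/def2-TZVP is usually found within 1.4 kcal/mol of the gap at B3LYP-D3(BJ)/def2-SVP; against a gap's 0.7 kcal/mol, a barrier's own median move is 7.7 kcal/mol: twice as much or more; these numbers leave aside how near either level comes to the truth.

Here the gap moves by 1.1 kcal/mol, which is within the allowance of 1.4 kcal/mol; and an order that cannot be called at B3LYP-D3(BJ)/def2-SVP is called at ωB97M-V/def2-TZVP: the lower barrier is the pentafluoroethyl member's.

How often such an estimate holds was counted on some computed cases of the class; for further cases it may hold less often.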